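`CC[C:2](C)=[N+:4]=[N-:5].COC(=O)C[C:8]#[C:9]C`

One position changes in this series: the group on C8 of the alkyne, tried as (methoxycarbonyl)methyl, 3-furyl, 2-pyridyl, 3-pyridyl, cyanomethyl and acetoxymethyl. The other reaction partner is the same diazo compound in all six, `CCC(C)=[N+]=[N-]`, and C9 of the alkyne carries a methyl group throughout.

The (methoxycarbonyl)methyl member, drawn with labels on the reacting atoms, stands for the whole family: `CC[C:2](C)=[N+:4]=[N-:5].COC(=O)C[C:8]#[C:9]C>>CC[C@@:2]1(C)[N:4]=[N:5][C:9](C)=[C:8]1CC(=O)OC`. In the diazo compound C2 bears an ethyl and a methyl group and is joined to N4, which is joined to the terminal N5. Two bonds form, C2-C8 and N5-C9, and they close a ring of five atoms: C2, N4, N5, C9 and C8. C2-N4 drops to a single bond in the same step, and C8-C9, drawn triple in the alkyne, is a double bond in the ring. The formal charges on N4 and N5 of the diazo compound are gone in the product. The reacting atoms are the same in every member, and the ring at the transition state has five atoms in all six.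

The variation sits directly on a reacting atom, and the six groups fall into two sets of three according to the carbon bonded to C8. In the first set that carbon is a methylene carbon, and the functional group lies one atom away from C8: the methylene carbon is bonded to an ester carbonyl carbon in `C[C:9]#[C:8]CC(=O)OC`, to a nitrile carbon in `C[C:9]#[C:8]CC#N`, and to an ester oxygen in `C[C:9]#[C:8]COC(C)=O`. In the second set a ring carbon is bonded to C8. The five-membered ring of `C[C:9]#[C:8]c1ccoc1` contains an oxygen atom, and the six-membered rings of `C[C:9]#[C:8]c1ccccn1` and `C[C:9]#[C:8]c1cccnc1` contain a nitrogen atom. The two pyridyl alkynes differ in where that nitrogen stands: in the 2-pyridyl member it is bonded to the ring carbon that carries the alkyne, and in the 3-pyridyl member one ring carbon lies between them. In the 3-furyl member, too, one ring carbon lies between the oxygen and the carbon that carries the alkyne. C2, N4, N5 and C9 have the same neighbours in every member.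

Two questions are open. How high is the barrier in each member? And which other quantity, if any, changes along with it?

Unless something else is named, an energy here is an electronic energy at ωB97M-V/def2-TZVP on geometries from B3LYP-D3(BJ)/def2-SVP in the gas phase and a barrier is counted from the separated molecules. Starting with two of the methylene-linked members, the barrier in electronic energy above the separated molecules at ωB97M-V/def2-TZVP//B3LYP-D3(BJ)/def2-SVP in the gas phase for the cyanomethyl member, 13.2 kcal/mol, is higher than that for the acetoxymethyl member, 10.9 kcal/mol. The remaining methylene-linked member stands beside the 3-furyl member: the barrier in electronic energy above the separated molecules at ωB97M-V/def2-TZVP//B3LYP-D3(BJ)/def2-SVP in the gas phase for the (methoxycarbonyl)methyl member, 13.0 kcal/mol, and that for the 3-furyl member, 12.4 kcal/mol, are about the same. Between the two pyridyl alkynes, the barrier in electronic energy above the separated molecules at ωB97M-V/def2-TZVP//B3LYP-D3(BJ)/def2-SVP in the gas phase for the 2-pyridyl member, 9.9 kcal/mol, is lower than that for the 3-pyridyl member, 11.4 kcal/mol. The series covers a range of 3.3 kcal/mol between the lowest and the highest value of the barrier in electronic energy above the separated molecules at ωB97M-V/def2-TZVP//B3LYP-D3(BJ)/def2-SVP in the gas phase in the series.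

The geometry of the saddle point comes next. In the three methylene-linked members the optimised structures have C2-C8 at 2.32 Å and N5-C9 at 2.31 Å at the transition state of the (methoxycarbonyl)methyl member, C2-C8 at 2.32 Å and N5-C9 at 2.31 Å at the transition state of the cyanomethyl member and C2-C8 at 2.32 Å and N5-C9 at 2.30 Å at the transition state of the acetoxymethyl member. In the three ring-linked members the calculation locates C2-C8 at 2.34 Å and N5-C9 at 2.23 Å at the transition state of the 3-furyl member, C2-C8 at 2.33 Å and N5-C9 at 2.25 Å at the transition state of the 2-pyridyl member and C2-C8 at 2.35 Å and N5-C9 at 2.20 Å at the transition state of the 3-pyridyl member. Does the N5-C9 distance at the transition state go along with the barrier?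

Among the six members, in four of the six pairs that differ in both, the lower barrier in electronic energy above the separated molecules at ωB97M-V/def2-TZVP//B3LYP-D3(BJ)/def2-SVP in the gas phase goes with the shorter N5-C9 distance at the transition state, in the other two with the longer: the two do not go one way together; in three further pairs the barrier differs though that distance does not.

Now the reaction energies. The closure of the ring gives a reaction energy for the (methoxycarbonyl)methyl member of -62.0 kcal/mol in electronic energy between the separate, relaxed molecules of the two sides at ωB97M-V/def2-TZVP//B3LYP-D3(BJ)/def2-SVP in the gas phase and a reaction energy for the cyanomethyl member of -62.0 kcal/mol in electronic energy between the separate, relaxed molecules of the two sides at ωB97M-V/def2-TZVP//B3LYP-D3(BJ)/def2-SVP in the gas phase. Next come a reaction energy for the acetoxymethyl member of -62.2 kcal/mol in electronic energy between the separate, relaxed molecules of the two sides at ωB97M-V/def2-TZVP//B3LYP-D3(BJ)/def2-SVP in the gas phase and a reaction energy for the 3-furyl member of -61.0 kcal/mol in electronic energy between the separate, relaxed molecules of the two sides at ωB97M-V/def2-TZVP//B3LYP-D3(BJ)/def2-SVP in the gas phase. The two pyridyl alkynes have a reaction energy for the 2-pyridyl member of -62.8 kcal/mol in electronic energy between the separate, relaxed molecules of the two sides at ωB97M-V/def2-TZVP//B3LYP-D3(BJ)/def2-SVP in the gas phase and a reaction energy for the 3-pyridyl member of -59.4 kcal/mol in electronic energy between the separate, relaxed molecules of the two sides at ωB97M-V/def2-TZVP//B3LYP-D3(BJ)/def2-SVP in the gas phase. Does the reaction energy go along with the barrier here?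

Among the six members, in three of the five pairs that differ in both, the lower barrier in electronic energy above the separated molecules at ωB97M-V/def2-TZVP//B3LYP-D3(BJ)/def2-SVP in the gas phase goes with the lower reaction energy between the separate, relaxed molecules of the two sides, in the other two with the higher: the two do not go one way together; in four further pairs the barrier differs though the reaction energy does not.

The next question concerns the carbon that carries the varied group. Bond orders are Wiberg bond orders in the IAO basis and charges are IAO charges, at B3LYP-D3(BJ)/def2-SVP. For this alkyne carbon the calculation yields -0.08 e on C8 at the reactant end of the path for the cyanomethyl member, -0.08 e on C8 at the reactant end of the path for the (methoxycarbonyl)methyl member and -0.08 e on C8 at the reactant end of the path for the 3-furyl member. The other three members show -0.08 e on C8 at the reactant end of the path for the 2-pyridyl member, -0.09 e on C8 at the reactant end of the path for the 3-pyridyl member and -0.10 e on C8 at the reactant end of the path for the acetoxymethyl member. Across the series the barrier in electronic energy above the separated molecules at ωB97M-V/def2-TZVP//B3LYP-D3(BJ)/def2-SVP in the gas phase shows no usable straight-line relation with the charge on C8 at the reactant end of the path.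

How far have the two new bonds come at the saddle point? Taking the pair that differs in the place of one nitrogen atom, C2-C8 has made 25% of its change in bond order at the transition state of the 2-pyridyl member, while N5-C9 has made 24% of its change in bond order. For the other pyridyl alkyne, C2-C8 has made 25% of its change in bond order at the transition state of the 3-pyridyl member, and N5-C9 has made 27% of its change in bond order. At the transition state of the 3-pyridyl member, N5-C9 and C2-C8 are about equally far along. On the methylene-linked side, C2-C8 has made 27% of its change in bond order at the transition state of the (methoxycarbonyl)methyl member, and N5-C9 has made 22% of its change in bond order. As for where the saddle point lies on the path, the transition state is early in all six members.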